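`[H]/N=[C:9](\[CH:3]=[CH:4]/C)[NH:1]C`

The bonds change within a ring of four atoms at the saddle point: N1, C9, C3 and C4. In the reactant `[H]/N=[C:9](\[CH:3]=[CH:4]/C)[NH:1]C`, the amine nitrogen N1 is attached to the imine carbon C9, C9 carries the alkene carbon C3, and C3 is double-bonded to C4, which bears a methyl group. N1 and C4 are thus the two ends of a chain of four atoms. In the step `[H]/N=[C:9](\[CH:3]=[CH:4]/C)[NH:1]C>>[H]/N=[C:9]1\[CH-:3][C@H:4](C)[N@@H+:1]1C` the new bond N1-C4 forms, and C3-C4 drops to a single bond. The product `[H]/N=[C:9]1\[CH-:3][C@H:4](C)[N@@H+:1]1C` is drawn with a positive formal charge on N1, which keeps its hydrogen and its methyl group, and with a negative formal charge on C3. The imine nitrogen outside the chain stays double-bonded to C9 in both drawings.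

The saddle point and the minima on both sides of it were optimised at B3LYP-D3(BJ)/def2-SVP, and each further level is a single point on those structures. Two questions are open. How high is the barrier of this ring closure at the level of the optimisation? And how many kilocalories per mole does that number move when the other levels are applied?

A convention comes before the energies: unless something else is named, an energy here is an electronic energy at B3LYP-D3(BJ)/def2-SVP in the gas phase, and a barrier is counted from the minimum at the reactant end of the path. For the closure of N1-C4 the calculation finds a barrier in electronic energy above the minimum at the reactant end of the path at B3LYP-D3(BJ)/def2-SVP in the gas phase that comes to 61.7 kcal/mol. With the dispersion term left out of the name, the single points yield a barrier in electronic energy above the minimum at the reactant end of the path at B3LYP/def2-SVP//B3LYP-D3(BJ)/def2-SVP in the gas phase that comes to 62.7 kcal/mol. The next level in the series returns a barrier in electronic energy above the minimum at the reactant end of the path at M06-2X/def2-TZVP//B3LYP-D3(BJ)/def2-SVP in the gas phase that comes to 63.1 kcal/mol. The remaining one leads to a barrier in electronic energy above the minimum at the reactant end of the path at ωB97M-V/def2-TZVP//B3LYP-D3(BJ)/def2-SVP in the gas phase that comes to 61.9 kcal/mol.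

The reaction energies are taken in the same order. The optimised minima are separated by a reaction energy in electronic energy between the minima at the two ends of the path at B3LYP-D3(BJ)/def2-SVP in the gas phase that comes to 47.2 kcal/mol. The single points give a reaction energy in electronic energy between the minima at the two ends of the path at B3LYP/def2-SVP//B3LYP-D3(BJ)/def2-SVP in the gas phase that comes to 48.4 kcal/mol. Then comes a reaction energy in electronic energy between the minima at the two ends of the path at M06-2X/def2-TZVP//B3LYP-D3(BJ)/def2-SVP in the gas phase that comes to 44.9 kcal/mol. The series closes with a reaction energy in electronic energy between the minima at the two ends of the path at ωB97M-V/def2-TZVP//B3LYP-D3(BJ)/def2-SVP in the gas phase that comes to 44.9 kcal/mol.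

Now the shifts of the barrier, level by level. Set against B3LYP-D3(BJ)/def2-SVP, B3LYP/def2-SVP//B3LYP-D3(BJ)/def2-SVP moves the barrier, counted from the minimum at the reactant end of the path, by 0.9 kcal/mol, which counts as about the same, both in electronic energy in the gas phase. Set against B3LYP-D3(BJ)/def2-SVP, M06-2X/def2-TZVP//B3LYP-D3(BJ)/def2-SVP raises the barrier, counted from the minimum at the reactant end of the path, by 1.4 kcal/mol, both in electronic energy in the gas phase. Set against B3LYP-D3(BJ)/def2-SVP, ωB97M-V/def2-TZVP//B3LYP-D3(BJ)/def2-SVP moves the barrier, counted from the minimum at the reactant end of the path, by 0.1 kcal/mol, which counts as about the same, both in electronic energy in the gas phase.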